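The five-membered ring of `C[C:2]1=[C:3](Br)[C:8](=O)[C:7](=[O:5])[N:4]1C` holds N4, C2, C3, C8 and C7. N4 carries a methyl group and is bonded to C7, a carbonyl carbon whose oxygen is O5. C2, the other neighbour of N4, carries the second methyl group and is double-bonded to C3. C3 carries the bromine. C8 is the second carbonyl carbon, and it closes the ring through its bond to C7.

What does the step do to these atoms? Two bonds break, N4-C7 and C7-C8. C7 leaves with O5 as carbon monoxide, `[C-]#[O+]`. The ring is gone, and the open chain that stays behind is `C/[N:4]=[C:2](\C)[C:3](Br)=[C:8]=O`. In that chain N4-C2 rises to a double bond, C3-C2 drops to a single bond and C8-C3 rises to a double bond, while in the carbon monoxide C7-O5 rises to a triple bond. The bromine stays on C3, and C8 keeps its oxygen.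

At which level was the geometry found? The saddle point and the minima on both sides were optimised at B3LYP-D3(BJ)/def2-SVP in gas phase, and every other level here is a single point on those geometries. Energies are given in electronic energy at B3LYP-D3(BJ)/def2-SVP in the gas phase, unless something else is named, and a barrier is counted from the reactant at its lowest located minimum.

Which way does each of the other levels shift the barrier, and by how much? The names of the levels offer an order, one change of name at a time. Begin with the functional name of the geometry's own level on another basis set: going from B3LYP-D3(BJ)/def2-SVP to B3LYP/6-31G(d)//B3LYP-D3(BJ)/def2-SVP, in electronic energy in the gas phase, lowers the barrier, counted from the reactant at its lowest located minimum, by 2.0 kcal/mol (this shift includes the effect of dropping the dispersion correction). Staying with that basis set and changing the functional name, going from B3LYP-D3(BJ)/def2-SVP to M06-2X/6-31G(d)//B3LYP-D3(BJ)/def2-SVP, in electronic energy in the gas phase, moves the barrier, counted from the reactant at its lowest located minimum, by 0.4 kcal/mol, which counts as about the same. Keeping that functional name and changing the basis set, going from B3LYP-D3(BJ)/def2-SVP to M06-2X/def2-TZVP//B3LYP-D3(BJ)/def2-SVP, in electronic energy in the gas phase, lowers the barrier, counted from the reactant at its lowest located minimum, by 2.5 kcal/mol. Two levels remain. One shares its basis set with the level just named: going from B3LYP-D3(BJ)/def2-SVP to PBE0-D3(BJ)/def2-TZVP//B3LYP-D3(BJ)/def2-SVP, in electronic energy in the gas phase, raises the barrier, counted from the reactant at its lowest located minimum, by 4.0 kcal/mol. The other shares its basis set with the geometry's own level: going from B3LYP-D3(BJ)/def2-SVP to ωB97X-D/def2-SVP//B3LYP-D3(BJ)/def2-SVP, in electronic energy in the gas phase, raises the barrier, counted from the reactant at its lowest located minimum, by 6.6 kcal/mol.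

With the shifts settled, what are the barriers themselves? On the geometries optimised at B3LYP-D3(BJ)/def2-SVP, the saddle point's and those of the minima on both sides, the barrier in electronic energy above the reactant at its lowest located minimum in the gas phase comes to 50.7 kcal/mol at B3LYP-D3(BJ)/def2-SVP, 48.7 kcal/mol at B3LYP/6-31G(d), 50.3 kcal/mol at M06-2X/6-31G(d), 48.2 kcal/mol at M06-2X/def2-TZVP, 54.6 kcal/mol at PBE0-D3(BJ)/def2-TZVP and 57.2 kcal/mol at ωB97X-D/def2-SVP.

And the energy between the two sides of the step, `CC1=C(Br)C(=O)C(=O)N1C` against `C/N=C(\C)C(Br)=C=O` with `[C-]#[O+]`? The calculation gives a 46.4 kcal/mol reaction energy in electronic energy between the separate, relaxed molecules of the two sides at B3LYP-D3(BJ)/def2-SVP in the gas phase. Next in the same order stands a 40.7 kcal/mol reaction energy in electronic energy between the separate, relaxed molecules of the two sides at B3LYP/6-31G(d)//B3LYP-D3(BJ)/def2-SVP in the gas phase. Then comes a 42.3 kcal/mol reaction energy in electronic energy between the separate, relaxed molecules of the two sides at M06-2X/6-31G(d)//B3LYP-D3(BJ)/def2-SVP in the gas phase. The changed basis set brings a 36.9 kcal/mol reaction energy in electronic energy between the separate, relaxed molecules of the two sides at M06-2X/def2-TZVP//B3LYP-D3(BJ)/def2-SVP in the gas phase. The fifth entry is a 48.1 kcal/mol reaction energy in electronic energy between the separate, relaxed molecules of the two sides at PBE0-D3(BJ)/def2-TZVP//B3LYP-D3(BJ)/def2-SVP in the gas phase. The sixth is a 48.9 kcal/mol reaction energy in electronic energy between the separate, relaxed molecules of the two sides at ωB97X-D/def2-SVP//B3LYP-D3(BJ)/def2-SVP in the gas phase.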